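`CO[C:9]1=[CH:2][CH2:7][S:8](=O)(=O)[CH2:3]1>>CO[C:9]([CH:2]=[CH2:7])=[CH2:3].O=[S:8]=O`

`O=[S:8]1(=O)[CH2:7][CH:2]=[CH:9][CH2:3]1>>O=[S:8]=O.[CH2:7]=[CH:2][CH:9]=[CH2:3]`

The two reactions drawn here belong to one class: read from left to right, each is a cheletropic loss of sulfur dioxide from a 3-sulfolene to a diene.

The single change between the two structures is the group on C9: a methoxy group, bonded through its oxygen, in the methoxy member, and a hydrogen in the hydrogen member. Each reactant is a five-membered ring holding one sulfur atom, which bears two oxygens, and one carbon-carbon double bond. That double bond is C2-C9; the methylene carbon C7 stands on C2, the methylene carbon C3 stands on C9, and both are bonded to S8. In both reactions C7-S8 and C3-S8 break. C7-C2 rises to a double bond, C9-C3 rises to a double bond, and C2-C9 drops to a single bond. The changed group sits on C9, which is bonded to C3, one of the two carbons whose bonds to S8 break, and C9 itself is an atom of both C2-C9 and C9-C3. The products are sulfur dioxide, made of S8 and its two oxygens, and an open-chain diene running C7, C2, C9, C3.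

No lower barrier is named where the two lie within 1.0 kcal/mol; both members' barriers are counted from the reactant at its lowest located minimum; all barriers here are electronic energies from one level, B3LYP-D3(BJ)/def2-SVP; no structure is optimised anew in the solvent model: the geometries are the gas-phase ones. In the gas phase the calculation gives 20.6 kcal/mol for the methoxy member and 19.3 kcal/mol for the hydrogen member: the hydrogen member has the lower one, by 1.3 kcal/mol. The barriers in a conductor-like polarizable continuum model of toluene are 20.6 kcal/mol for the methoxy member and 20.3 kcal/mol for the hydrogen member: 0.3 kcal/mol apart, and so too close to call. The barriers move by 0.0 kcal/mol for the methoxy member and by +1.0 kcal/mol for the hydrogen member between the gas phase and the conductor-like model of toluene; the gap, the hydrogen member's barrier less the methoxy member's, goes from -1.3 kcal/mol to -0.3 kcal/mol: a move of 1.0 kcal/mol. Across 397 counted pairs of 293 reactions in this class, the same change of medium moves a barrier by 0.6 kcal/mol in the median and a pair's gap by 0.4 kcal/mol, sizes without sign; eight of ten gaps move by 0.8 kcal/mol or less; among the 225 pairs with a called gap in the gas phase the order is the same in the conductor-like model of toluene for 197, the other way round for none and too close to call for 28; the count holds this pair too. When a further pair of the class is taken up, the estimate of the gap in the conductor-like model of toluene is the gap in the gas phase, to within 0.8 kcal/mol in eight cases of ten; against a gap's 0.4 kcal/mol, a barrier's own median move is 0.6 kcal/mol: more, but not twice as much; these numbers leave aside how near the continuum model comes to the truth. Here the gap moves by 1.0 kcal/mol and so lies beyond the 0.8 kcal/mol that eight of ten keep; the order of the two is called in the gas phase and too close to call in the conductor-like model of toluene.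

How often such an estimate holds was counted on some computed cases of the class; for further cases it may hold less often.

With the geometries unchanged, a better level, ωB97M-V/def2-TZVP, gives gas-phase barriers of 34.4 kcal/mol for the methoxy member and 33.4 kcal/mol for the hydrogen member.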